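On seeing `c1cscc1/C=C/C(=O)N1CC[C@@H](O)[C@H](C1)[OH:2].C[C:6](=O)[n+:5]1ccn(c1)C.CC(C([O-:8])=O)C>>C(=C\c1cscc1)/C(=O)N1CC[C@H]([C@@H]([O:2][C:6](=O)C)C1)O.[OH:8]C(=O)C(C)C.Cn1cc[n:5]c1`, the forecaster thought of an activated acetyl group and a secondary hydroxyl to receive it. It reasoned that the isobutyrate would act as a general base on H2.

What happens here is an acyl transfer from an acyl imidazolium ion to an alcohol, with a carboxylate taking the proton.

On the left stand three species: the substrate, with hydroxyl groups on two neighbouring ring carbons, one of them made up of O2 and H2; the acetyl methylimidazolium, a cationic ring with C6 of the acetyl group bonded to N5; and the isobutyrate, an anion with O8 among its oxygens. On the right the acetyl group sits on O2, the former H2 sits on O8 in a neutral carboxylic acid, and the imidazole ring is neutral. The amide on the ring nitrogen, with its thiophene, and the other hydroxyl group are the same on both sides. Read from the drawing, O2-C6 forms and H2-O8 forms, while C6-N5 breaks and O2-H2 breaks.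

The forecaster expected the charged species to lie as a tight ion pair in the gas phase. It reasoned that electrostatics would hold that pair strongly. It argued that the barrier would then reflect how much of that attraction had to be reorganized. The forecaster judged the acyl imidazolium a very reactive electrophile with an excellent neutral leaving group. It reasoned that the barrier should come from a balance of that electrophile against the stabilized pair.

The forecaster reasoned that an alkoxide would be much more basic than a carboxylate in the gas phase. It concluded that H2 should not move over fully before O2 began bonding to C6. It expected H2 to be in flight at the saddle point, with O2-H2 stretched. The forecaster expected C6-N5 to be lengthened at the saddle point, since the tetrahedral carbon should push out the cationic ring readily. It expected the cleavage to be completed beyond the saddle point.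

Gas-phase electronic energy is meant, counted from the path's first minimum; at the reactant end the molecules form one complex. A neural network potential named OrbMol v2 yielded both geometries and energies. The potential imitates ωB97M-V/def2-TZVPD. A small network taught on like steps at the potential's target DFT level adjusted the electronic energies and left the geometries unchanged.

The step comes out with an energy of reaction of -14.8 kcal/mol, between the two end minima, the products staying together as one complex. To react, the partners have to clear a barrier that comes to 16.0 kcal/mol, and the blind guess of 11.0 kcal/mol for the barrier lay 5.0 kcal/mol too low. The barrier is counted from one conformer and arrangement of the partners, and a lower one may exist.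

The geometry of the saddle point is what remains. GFN2-xTB gave the bond orders, of Wiberg's kind. For the new bond on the acetyl carbon, the calculation yields O2-C6 of length 1.87 Å at the transition state and O2-C6 measuring 1.35 Å at the end of the path. Beside those lengths stands an O2-C6 bond order of 0.38 at the saddle point. On the carboxylate side, the optimised structures give H2-O8 at 1.17 Å at the saddle and H2-O8 measuring 1.01 Å at the product end. The same picture has an H2-O8 bond order of 0.47 at the transition state.

The ring nitrogen's bond to the acetyl carbon shows a C6-N5 bond order of 0.80. Its lengths are C6-N5 measuring 1.45 Å at the reactant end and C6-N5 measuring 1.53 Å in the transition structure. The guess of 1.65 Å for C6-N5 turned out 0.12 Å too long.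

The hydroxyl group that gives up its hydrogen has an O2-H2 bond order of 0.35. For its length, the computed structures give O2-H2 measuring 0.98 Å at the reactant end and O2-H2 measuring 1.25 Å in the transition structure. The guess of 1.25 Å for O2-H2 turned out right to the printed digit. Electronic energies include no zero-point energy, while a hydrogen moves in this step. A hydrogen bond that is not drawn joins the former H2 to N5 at the end. The drawing leaves out a hydrogen bond from a hydroxyl hydrogen that stays on its atom to O8, present at all three points. At the end of this path the imidazole has left the carbon; a shallow tetrahedral adduct on the way is not ruled out at the reference level.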